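`C[Si:8](C)(C)[CH2:2][C:3](C=O)=[O:7]`

What does the group on C3 do to the barrier of the step `C[Si:8](C)(C)[CH2:2][C:3](C=O)=[O:7]>>C[Si:8](C)(C)[O:7][C:3](C=O)=[CH2:2]`? Read the drawing before asking for any number. Silicon, Si8, starts on C2 and ends on O7: Si8-O7 forms, Si8-C2 breaks, C2-C3 rises to a double bond and C3-O7 drops to a single bond. That is the formyl member, with a formyl group on C3. Its partner is the cyclopropyl member, `C[Si:8](C)(C)[CH2:2][C:3](C1CC1)=[O:7]>>C[Si:8](C)(C)[O:7][C:3](C1CC1)=[CH2:2]`, with a cyclopropyl group on C3 and the same reacting atoms. The varied group is bonded to C3, and C3 is bonded to both C2 and O7, the atoms that lose and gain the bond to silicon.

What has to be known? Does the barrier differ between the two members, and by how much? Does the change reach the bond to oxygen, the bond to carbon, or both?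

Energies need a convention before they mean anything. What follows is electronic energy at ωB97M-V/def2-TZVP on geometries from B3LYP-D3(BJ)/def2-SVP in the gas phase wherever nothing else is named, with each barrier counted from the reactant at its lowest located minimum. Set side by side, going from the cyclopropyl member to the formyl member raises the barrier in electronic energy above the reactant at its lowest located minimum at ωB97M-V/def2-TZVP//B3LYP-D3(BJ)/def2-SVP in the gas phase by 3.6 kcal/mol, from 30.6 kcal/mol to 34.2 kcal/mol.

A barrier alone says nothing of the structures at the transition state. What is needed next is the geometry, bond by bond, and a measure of bond change. By bond order is meant the Wiberg bond order in the IAO basis, at B3LYP-D3(BJ)/def2-SVP.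

The group sits on the carbon bonded to O7. The bond to ask about now is Si8-O7: how long is it at each transition state? Si8-O7 at the transition state of the formyl member, 2.05 Å, is longer than that bond at the transition state of the cyclopropyl member, 1.97 Å. What about Si8-C2, the bond that is lost? The optimised structures have lengths of 2.05 Å for Si8-O7 and 2.31 Å for Si8-C2 at the transition state of the formyl member, and lengths of 1.97 Å for Si8-O7 and 2.30 Å for Si8-C2 at the transition state of the cyclopropyl member. The two members are about the same in the Si8-C2 distance and the mean share of their change in bond order that the two forming and breaking bonds have made, all at the transition state.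

Which bond has come further in the cyclopropyl member? At the transition state of the cyclopropyl member, Si8-C2 and Si8-O7 are about equally far along. How evenly do the bonds change in the two members? The synchronicity at the transition state of the cyclopropyl member, 0.98, is larger than that at the transition state of the formyl member, 0.91. And where on the path does the saddle point stand? The transition state is central in both members.

Where does each step end? The reaction energy in electronic energy between the separate, relaxed molecules of the two sides at ωB97M-V/def2-TZVP//B3LYP-D3(BJ)/def2-SVP in the gas phase for the formyl member, -15.0 kcal/mol, is lower than that for the cyclopropyl member, -7.4 kcal/mol. How far does the difference in barrier hang on the level of theory? The barrier in electronic energy above the reactant at its lowest located minimum at B3LYP-D3(BJ)/def2-SVP in the gas phase for the cyclopropyl member, 34.1 kcal/mol, is lower than that for the formyl member, 37.1 kcal/mol.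

One question remains. And the Si8-O7 distance at the transition state beside the barrier?

In this pair the lower barrier in electronic energy above the reactant at its lowest located minimum at ωB97M-V/def2-TZVP//B3LYP-D3(BJ)/def2-SVP in the gas phase goes with the shorter Si8-O7 distance at the transition state.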